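`Cl/[C:3](=[CH:6]/[CH:9]=[CH2:1])[CH:4]=[CH2:2]`

One chlorine atom on C3 is the sole substituent in `Cl/[C:3](=[CH:6]/[CH:9]=[CH2:1])[CH:4]=[CH2:2]>>Cl[C:3]1=[CH:4][CH2:2][CH2:1][CH:9]=[CH:6]1`. The step drawn here, read from left to right, is a 6 pi electrocyclic ring closure. The reactant is an open chain of six carbons, read in the order C2, C4, C3, C6, C9, C1, with double bonds between C2 and C4, between C3 and C6, and between C9 and C1. C3 and C6 carry the central double bond of the three. C3 bears the chlorine, while C4, C6 and C9 each bear one hydrogen. The two chain ends, C1 and C2, are unsubstituted methylene ends with two hydrogens apiece, and the chlorine stands three bonds from C2 and four bonds from C1. As drawn, the chlorine and C9 lie on opposite sides of the central double bond, which places C4 and C9 on the same side of it. The ring closes between the two methylene ends: the C1-C2 bond forms. C1-C9, C4-C2 and C6-C3 each drop to a single bond. C9-C6 and C3-C4 each rise to a double bond. No bond to chlorine or to hydrogen changes, and no atom leaves, so the product is an isomer of the reactant. It holds a new six-membered carbon ring, in which C1 and C2 are adjacent methylene groups and C3, still bearing the chlorine, belongs to the new C3-C4 double bond. Gas phase, electronic energies, barriers from the reactant at its lowest located minimum; the geometries come from B3LYP-D3(BJ)/def2-SVP. The barrier of this step: 30.4 kcal/mol at M06-2X/def2-TZVP; 30.0 kcal/mol at ωB97M-V/def2-TZVP; the move, -0.4 kcal/mol. Its class, 171 steps computed alike, has a median of -0.4 kcal/mol for that change, with eight of ten from -1.0 kcal/mol to +0.2 kcal/mol: this step lies inside that span. Between M06-2X/def2-TZVP and ωB97M-V/def2-TZVP the class's median move is small, -0.4 kcal/mol: on a next step of this class computed alike it is the allowance that counts: 0.6 kcal/mol around the barrier at M06-2X/def2-TZVP with the median added, as in eight of ten or more of these steps. On this step itself 30.4 kcal/mol with the median added gives 30.0 kcal/mol, 0.0 kcal/mol from the 30.0 kcal/mol at ωB97M-V/def2-TZVP: within that allowance.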